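Exam question: for the reaction `C1CC1[N+:7](=[CH2:1])[O-:6].FC(F)(F)C[C:4]#[CH:8]>>FC(F)(F)C[C:4]1=[CH:8][CH2:1][N:7](C2CC2)[O:6]1`, trace the path from the complex of the two partners to the ring, and state the height of the barrier and the place of the transition state.

Answer. Start with the groups on the reacting atoms. In `[CH2:1]=[N+:7]([O-:6])C1CC1` the nitrogen N7 carries a positive formal charge and has three neighbours: a cyclopropyl group, the methylene carbon C1, joined to it by a double bond, and O6, which carries the negative formal charge. C1 bears two hydrogens, and O6 is bonded to N7 alone. C1, N7 and O6 make a chain of three atoms with C1 and O6 as its ends. In `[CH:8]#[C:4]CC(F)(F)F` the triple bond C8-C4 has two different ends. C8 is the terminal carbon and bears one hydrogen. C4 bears a methylene group, and that methylene group holds the trifluoromethyl group.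

Now read the product `FC(F)(F)C[C:4]1=[CH:8][CH2:1][N:7](C2CC2)[O:6]1`. Its ring has five atoms, in the sequence O6, N7, C1, C8, C4. Each end of the chain has found one end of the triple bond: two bonds form, C1-C8 and O6-C4. In the drawing, C1-N7 drops to a single bond and C8-C4 drops to a double bond. The cyclopropyl group stays on N7, and the side chain with the trifluoromethyl group stays on C4.

As drawn, from left to right, this step is a 1,3-dipolar cycloaddition of a nitrone to an alkyne.

Unless something else is named, barriers are counted from the complex of the two partners and given in electronic energy, in the gas phase, at B3LYP-D3(BJ)/def2-SVP. By bond order is meant the Wiberg bond order in the IAO basis, by charge the IAO charge.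

The atoms to watch are C1 with C8 and O6 with C4: the point at 2% of the stretch of the path in which the bonds change has an electronic energy at B3LYP-D3(BJ)/def2-SVP in the gas phase of 8.0 kcal/mol above the complex of the two partners, with 2.70 Å for C1-C8 (bond order 0.06), 2.52 Å for O6-C4 (0.06).

How high is the barrier? The calculation arrives at a barrier that comes to 16.1 kcal/mol in electronic energy above the complex of the two partners at B3LYP-D3(BJ)/def2-SVP in the gas phase. Beside it stands a barrier that comes to 18.1 kcal/mol in electronic energy above the complex of the two partners at ωB97M-V/def2-TZVP//B3LYP-D3(BJ)/def2-SVP in the gas phase.

Where does the transition state lie? 42% of the stretch of the path in which the bonds change lies before the transition state. And how far have the two forming bonds come there? The two forming bonds have made 32% of their change in bond order at the transition state, on average: by that measure (under 40% early, over 60% late) it is early; where it lies on the way, in per cent of the stretch, is another measure.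

The path runs in one stage.

Then return to C1-C8 and O6-C4: the point at 77% of the stretch of the path in which the bonds change has an electronic energy at B3LYP-D3(BJ)/def2-SVP in the gas phase of 5.7 kcal/mol below the complex of the two partners, with 1.66 Å for C1-C8 (bond order 0.88), 1.80 Å for O6-C4 (0.71).

The path goes on beyond the point at 77% of that stretch: the energy there is still 33.8 kcal/mol above the minimum at the product end of the path. The step has a reaction energy that comes to -39.5 kcal/mol in electronic energy between the minima at the two ends of the path at B3LYP-D3(BJ)/def2-SVP in the gas phase.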